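`c1ccc(C[C@H:2]2[CH:4]=[CH:3][CH2:9]2)cc1>>c1ccc(C/[CH:2]=[CH:4]/[CH:3]=[CH2:9])cc1`

`CC(C)(C)O[C@H:2]1[CH:4]=[CH:3][CH2:9]1>>CC(C)(C)O/[CH:2]=[CH:4]/[CH:3]=[CH2:9]`

The two reactions shown share their class: either one, taken from left to right as drawn, is an electrocyclic ring opening of a cyclobutene.

The single change between the two structures is the group on C2, an atom whose bonds change, and the group stands on C2 on both sides of each reaction: a benzyl group in the benzyl member, a tert-butoxy group in the tert-butoxy member. The benzyl member joins its group to C2 through a methylene carbon that carries the phenyl ring; the tert-butoxy member joins its group to C2 through an oxygen atom that carries the tertiary carbon. On the left-hand side of each reaction stands a four-membered carbon ring of C2, C4, C3 and C9, with the ring double bond between C4 and C3, and with C2 as a stereocentre. On the right-hand side stands an open chain running C2, C4, C3, C9, with C9 as a methylene end. In both reactions the C2-C9 bond breaks, and the ring is gone. C2-C4 rises to a double bond, C3-C9 rises to a double bond, and C4-C3 drops to a single bond. The group and C3 stand trans across the new C2-C4 double bond.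

The four numbers rest on the structures optimised at B3LYP-D3(BJ)/def2-SVP; neither the kind of energy nor the medium changes: each number is an electronic reaction energy in the gas phase; a reaction energy is, for both members, the difference between the reactant and the product, each at its lowest located minimum, left-hand side subtracted from right-hand side; which member has the lower, that is the more negative, reaction energy is said only for differences above 1.0 kcal/mol.

For the reaction energy at B3LYP-D3(BJ)/def2-SVP the calculation returns -12.9 kcal/mol for the benzyl member and -17.0 kcal/mol for the tert-butoxy member; the tert-butoxy member's reaction energy is the lower of the two, by 4.1 kcal/mol.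

The benzyl member has a reaction energy of -9.8 kcal/mol at ωB97M-V/def2-TZVP, the tert-butoxy member one of -12.4 kcal/mol, so that the tert-butoxy member lies 2.6 kcal/mol lower.

The tert-butoxy member's reaction energy less the benzyl member's equals the energy of an exchange on paper, in which the tert-butoxy member's reaction runs forwards and the benzyl member's backwards.

As the level changes, the benzyl member's reaction energy shifts by +3.1 kcal/mol, the tert-butoxy member's by +4.6 kcal/mol; the difference reads -4.1 kcal/mol at B3LYP-D3(BJ)/def2-SVP and -2.6 kcal/mol at ωB97M-V/def2-TZVP and so changes by 1.5 kcal/mol.

For this class the count runs over 177 pairs, which draw on 120 reactions: the median sizes are 3.1 kcal/mol for the shift of a reaction energy and 0.7 kcal/mol for the change of a difference; in eight pairs out of ten the change stays at 1.6 kcal/mol or less; of 114 pairs with a lower member at B3LYP-D3(BJ)/def2-SVP, that member is still the lower at ωB97M-V/def2-TZVP in 95, the other one in none, and the call is too close in 19; the pairs counted for the class include this pair.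

In the case of one more pair from this class, no correction is applied: the difference at B3LYP-D3(BJ)/def2-SVP is taken over at ωB97M-V/def2-TZVP, and eight times out of ten that misses by 1.6 kcal/mol or less; the lower member stays the lower in 95 of 114 pairs that can be ranked; for a single reaction energy the median shift is 3.1 kcal/mol: at least twice a difference's 0.7 kcal/mol; the 1.6 kcal/mol reflects how the differences scatter, not how accurate either level is.

Held against that rule, this pair's difference changes by 1.5 kcal/mol, within the rule's 1.6 kcal/mol; and the tert-butoxy member keeps the lower reaction energy from B3LYP-D3(BJ)/def2-SVP to ωB97M-V/def2-TZVP.

How often such an estimate holds was counted on some computed cases of the class; for further cases it may hold less often.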